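Two bonds have to break in `COC(=O)[C:9]1=[C:4](c2cccc(Cl)c2)[N:5](C)[C:3](=[O:1])[C:7]1=[O:10]>>COC(=O)[C:9](/[C:4](c1cccc(Cl)c1)=[N:5]/C)=[C:7]=[O:10].[C-:3]#[O+:1]`, N5-C3 and C3-C7, and no bond forms between atoms that were apart. Both belong to C3, the carbonyl carbon that stands between N5 and C7 in the five-membered ring of N5, C3, C7, C9 and C4. C3 leaves with O1 as carbon monoxide, with C3-O1 rising to a triple bond, and the ring is open. The remaining atoms rearrange as drawn: N5-C4 rises to a double bond, C9-C4 drops to a single bond, and C7-C9 rises to a double bond, which leaves C7 as the central carbon of a ketene that carries O10. The ester group on C9, the chlorophenyl ring on C4 and the methyl group on N5 stay on the atoms that bear them in the drawing. As drawn, from left to right, this step is a loss of carbon monoxide from a pyrrole-2,3-dione to an imidoylketene.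

The saddle point of this step and the minima on both sides were optimised at B3LYP-D3(BJ)/def2-SVP in the gas phase, and the other levels discussed here are single points on those geometries. How high does the saddle point stand above the intact ring? What does each of the other levels give for these structures, and by how much does each differ from the geometry's own level?

For this case, barriers are counted from the reactant at its lowest located minimum; unless something else is named they are given in electronic energy, in the gas phase, at B3LYP-D3(BJ)/def2-SVP. The optimised saddle point carries a 45.4 kcal/mol barrier in electronic energy above the reactant at its lowest located minimum at B3LYP-D3(BJ)/def2-SVP in the gas phase. Single points on those structures yield a 44.5 kcal/mol barrier in electronic energy above the reactant at its lowest located minimum at M06-2X/6-31G(d)//B3LYP-D3(BJ)/def2-SVP in the gas phase. The next set of single points yields a 53.0 kcal/mol barrier in electronic energy above the reactant at its lowest located minimum at PBE0-D3(BJ)/def2-SVP//B3LYP-D3(BJ)/def2-SVP in the gas phase.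

What of the far end of the path, with the ring opened and carbon monoxide gone? The whole step closes with a reaction energy in electronic energy between the separate, relaxed molecules of the two sides at B3LYP-D3(BJ)/def2-SVP in the gas phase that comes to 39.6 kcal/mol. Single points on the minima yield a reaction energy in electronic energy between the separate, relaxed molecules of the two sides at M06-2X/6-31G(d)//B3LYP-D3(BJ)/def2-SVP in the gas phase that comes to 34.6 kcal/mol. The next set yields a reaction energy in electronic energy between the separate, relaxed molecules of the two sides at PBE0-D3(BJ)/def2-SVP//B3LYP-D3(BJ)/def2-SVP in the gas phase that comes to 48.3 kcal/mol.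

Now the differences between levels for the saddle point, taken in the order used above. Set against B3LYP-D3(BJ)/def2-SVP, M06-2X/6-31G(d)//B3LYP-D3(BJ)/def2-SVP moves the barrier, counted from the reactant at its lowest located minimum, by 0.9 kcal/mol, which counts as about the same, both in electronic energy in the gas phase. Set against B3LYP-D3(BJ)/def2-SVP, PBE0-D3(BJ)/def2-SVP//B3LYP-D3(BJ)/def2-SVP raises the barrier, counted from the reactant at its lowest located minimum, by 7.6 kcal/mol, both in electronic energy in the gas phase.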